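In `C[N+:4](=[CH2:1])[CH-:7]/[CH:9]=[CH:6]/C`, N4 carries a methyl group and the formal positive charge. N4 is joined by a double bond to the methylene end C1 and by a single bond to C7, which bears one hydrogen and the formal negative charge. C7 is also bonded to C9, and C9-C6 is drawn as a double bond, with a methyl group on C6. The whole change is `C[N+:4](=[CH2:1])[CH-:7]/[CH:9]=[CH:6]/C>>C[N:4]1[CH2:1][C@@H:6](C)[CH:9]=[CH:7]1`. As drawn, from left to right, this step is a 1,5-electrocyclisation of a C-vinyl azomethine ylide.

The two termini C1 and C6 meet, and C1-C6 forms. In the same step N4-C1 drops to a single bond, C9-C6 drops to a single bond, and C7-C9 rises to a double bond. The product is a five-membered ring of N4, C1, C6, C9 and C7, with the methyl group on the ring carbon C6.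

How high is the saddle point of this closure? Which kind of energy is meant, counted from which zero, at which level of theory and in which medium? How far does the quoted figure move when one of these choices is changed?

Unless the sentence names something else, read every energy as electronic energy at ωB97M-V/def2-TZVP on geometries from B3LYP-D3(BJ)/def2-SVP in the gas phase and every barrier as measured from the reactant at its lowest located minimum. For the closure of C1-C6, the calculation finds a barrier that comes to 9.6 kcal/mol above the reactant at its lowest located minimum, in electronic energy at ωB97M-V/def2-TZVP//B3LYP-D3(BJ)/def2-SVP in the gas phase.

The kinds of energy come next, beginning from that bare electronic value. Zero-point energy enters with a barrier that comes to 9.7 kcal/mol above the reactant at its lowest located minimum, in electronic energy with zero-point energy at ωB97M-V/def2-TZVP//B3LYP-D3(BJ)/def2-SVP in the gas phase. The same saddle point then shows a barrier that comes to 9.1 kcal/mol above the reactant at its lowest located minimum, in enthalpy at ωB97M-V/def2-TZVP//B3LYP-D3(BJ)/def2-SVP in the gas phase.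

The free energy of activation is the difference in Gibbs free energy between the transition state and the reactant, each taken in its standard state.

For this ring closure the calculation has a barrier that comes to 10.3 kcal/mol above the reactant at its lowest located minimum, in free energy (harmonic, 1 atm) at ωB97M-V/def2-TZVP//B3LYP-D3(BJ)/def2-SVP in the gas phase. The treatment of the low modes brings a barrier that comes to 10.4 kcal/mol above the reactant at its lowest located minimum, in free energy (low modes after Grimme, 1 atm) at ωB97M-V/def2-TZVP//B3LYP-D3(BJ)/def2-SVP in the gas phase. A change of standard state on the harmonic value yields a barrier that comes to 10.3 kcal/mol above the reactant at its lowest located minimum, in free energy (harmonic, 1 M) at ωB97M-V/def2-TZVP//B3LYP-D3(BJ)/def2-SVP in the gas phase. The same change on the Grimme value yields a barrier that comes to 10.4 kcal/mol above the reactant at its lowest located minimum, in free energy (low modes after Grimme, 1 M) at ωB97M-V/def2-TZVP//B3LYP-D3(BJ)/def2-SVP in the gas phase.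

The geometries can stay as they are while the level of theory is exchanged. The barrier in electronic energy above the reactant at its lowest located minimum in the gas phase, always with the saddle point and the minima on both sides as optimised at B3LYP-D3(BJ)/def2-SVP, comes to 11.5 kcal/mol at B3LYP-D3(BJ)/def2-SVP, 10.1 kcal/mol at M06-2X/6-31G(d), 10.9 kcal/mol at PBE0-D3(BJ)/def2-TZVP, 10.1 kcal/mol at ωB97X-D/def2-SVP and 9.6 kcal/mol at ωB97M-V/def2-TZVP. Set against the level of the geometries, in electronic energy in the gas phase, the change from B3LYP-D3(BJ)/def2-SVP to M06-2X/6-31G(d)//B3LYP-D3(BJ)/def2-SVP lowers the barrier, counted from the reactant at its lowest located minimum, by 1.4 kcal/mol. Likewise, in electronic energy in the gas phase, the change from B3LYP-D3(BJ)/def2-SVP to ωB97X-D/def2-SVP//B3LYP-D3(BJ)/def2-SVP lowers the barrier, counted from the reactant at its lowest located minimum, by 1.4 kcal/mol. For the third comparison, in electronic energy in the gas phase, the change from B3LYP-D3(BJ)/def2-SVP to PBE0-D3(BJ)/def2-TZVP//B3LYP-D3(BJ)/def2-SVP moves the barrier, counted from the reactant at its lowest located minimum, by 0.6 kcal/mol: the two values count as about the same.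

The continuum media come last, and there the barrier, counted from the reactant at its lowest located minimum, moves by 0.6 kcal/mol on the way from the gas phase into a conductor-like polarizable continuum model of acetonitrile, at B3LYP-D3(BJ)/def2-SVP, in electronic energy: the two values count as about the same. With the second model, the barrier, counted from the reactant at its lowest located minimum, moves by 0.3 kcal/mol on the way from the gas phase into the SMD (solvation model based on density) continuum model of acetonitrile, at B3LYP-D3(BJ)/def2-SVP, in electronic energy: the two values count as about the same. For the other solvent, the barrier, counted from the reactant at its lowest located minimum, moves by 0.3 kcal/mol on the way from the gas phase into a conductor-like polarizable continuum model of toluene, at B3LYP-D3(BJ)/def2-SVP, in electronic energy: the two values count as about the same. Finally, the barrier, counted from the reactant at its lowest located minimum, moves by 0.2 kcal/mol on the way from the gas phase into the SMD (solvation model based on density) continuum model of toluene, at B3LYP-D3(BJ)/def2-SVP, in electronic energy: the two values count as about the same.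

What remains is where the step leads. The closure has a reaction energy that comes to -36.0 kcal/mol between the minima at the two ends of the path, in electronic energy at B3LYP-D3(BJ)/def2-SVP in the gas phase. The step shows a reaction energy that comes to -43.6 kcal/mol between the minima at the two ends of the path, in electronic energy at ωB97M-V/def2-TZVP//B3LYP-D3(BJ)/def2-SVP in the gas phase.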